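A: In `O=[S:7]1(=O)[CH2:5][CH:4]=[C:6](Cl)[CH2:3]1` the sulfur S7 bears two oxygens and stands in a five-membered ring, bonded to the two methylene carbons C3 and C5. The chlorine stands on C6, the ring carbon next to C3, and C4, the ring carbon next to C5, bears one hydrogen.

B: Where is the double bond, then?

A: Between C4 and C6. Each of its two carbons is one atom removed from S7, and the four carbons of the ring form an unbroken chain from C3 to C5.

B: So the two carbons on sulfur differ in their neighbours.

A: Yes. C3 has the chlorine-bearing carbon beside it, and C5 has the carbon with the hydrogen beside it.

B: What does the step do with this ring?

A: The step as drawn is `O=[S:7]1(=O)[CH2:5][CH:4]=[C:6](Cl)[CH2:3]1>>O=[S:7]=O.Cl[C:6]([CH:4]=[CH2:5])=[CH2:3]`. Sulfur leaves with both its oxygens as `O=S=O`, and the four carbons stay behind as the open chain `C=CC(=C)Cl`.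

B: Which bonds have to change for that?

A: Two bonds break, C5-S7 and C3-S7, and sulfur is then bonded to oxygen alone. In the same step C5-C4 rises to a double bond, C6-C3 rises to a double bond, and C4-C6 drops to a single bond.

B: And the chlorine?

A: C6 keeps it. In the diene that carbon is an inner carbon of the chain, with C3 as its methylene end, and C5 is the methylene end on the other side.

B: How high is the pass from ring to chain?

A: No structure was relaxed in a solvent: each number there rests on single points at the gas-phase geometries and is set against the gas phase; energies are electronic, at B3LYP-D3(BJ)/def2-SVP, the barrier counted from the minimum at the reactant end of the path; 0.5 kcal/mol or less counts as about the same. For the loss of S7 from the ring the calculation finds a barrier of 19.7 kcal/mol in the gas phase.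

B: That saddle point stands between the ring and the two products as drawn.

A: In the conductor-like model acetonitrile raises the barrier by 0.9 kcal/mol and toluene raises it by 0.6 kcal/mol.

B: In SMD acetonitrile raises the barrier by 0.9 kcal/mol and toluene raises it by 0.6 kcal/mol.

A: S7 keeps both its oxygens in every structure as drawn.

B: For each solvent the two continuum models, the conductor-like one and SMD, give barriers within 0.5 kcal/mol of each other.

A: By charge is meant the IAO charge.

B: The labelled atoms are the five ring atoms as drawn, sulfur S7 and the carbons C3, C4, C5 and C6: at them C5-S7 and C3-S7 break, C5-C4 and C6-C3 rise to double bonds, and C4-C6 drops to a single bond.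

A: At the transition state the labelled atoms bear 0.63 e less charge, signs aside, than at the reactant end of the path.

B: In every 100 steps computed alike whose labelled atoms bear over 0.10 e less charge, signs aside, at the transition state, acetonitrile in the conductor-like model lowers the barrier in 31, raises it in 32 and leaves it about the same in 37: this step belongs to the 32 with the higher barrier; in SMD acetonitrile raises this step's barrier. This step's gas-phase barrier is better taken from ωB97M-V/def2-TZVP, which on the same geometries gives 34.0 kcal/mol.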